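The first thought on seeing `Br[c:8]1o[cH:9][cH:1][cH:4]1.O=C[C:3](Cl)=[CH2:6]>>O=C[C@:3]1(Cl)[C@:8]2(Br)O[C@@H:9]([CH:1]=[CH:4]2)[CH2:6]1` was a question: do the two new bonds share the work evenly? The step drawn here, read from left to right, is a Diels-Alder reaction. Partner A is `Br[c:8]1[cH:4][cH:1][cH:9]o1`, which bears C1, C4, C8 and C9, and partner B is `[CH2:6]=[C:3](Cl)C=O`, which bears C3 and C6. Before anything else, what does the drawing itself say? C8 carries the bromine and C9 carries a hydrogen, and both are joined to the ring oxygen. C3 carries the chlorine and the aldehyde group, while C6 is the methylene end. Two bonds form, C8-C3 and C9-C6.

The forecaster reasoned that the aldehyde group on C3 would make C6 the more electrophilic end of partner B. It reasoned that C9 would carry the larger share of the donor orbital of partner A, since the bromine on C8 was expected to be a poor donor. The forecaster expected C9-C6 to be well developed at the transition state. It expected C8-C3 to trail as the bond between the two carbons bearing the halogens, and so to be the longer of the two distances. For the barrier, the forecaster reasoned that partner A would be reluctant to react, since reaction would spend the stabilization of its ring. It argued that the carbonyl and the chlorine on one carbon of partner B would keep the frontier orbital gap small. The forecaster judged that these influences would balance in a single estimate of the barrier. The forecaster pictured one bond well developed and the other scarcely started, and it concluded that the transition state would be central.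

What has to be known first? The height of the climb. Unless something else is named, an energy here is an electronic energy at ωB97M-V/def2-TZVP on geometries from B3LYP-D3(BJ)/def2-SVP in the gas phase, and a barrier is counted from the separated molecules. On that footing the calculation gives an 18.0 kcal/mol barrier in electronic energy above the separated molecules at ωB97M-V/def2-TZVP//B3LYP-D3(BJ)/def2-SVP in the gas phase. The blind forecast of 17.5 kcal/mol for the barrier in electronic energy above the separated molecules at ωB97M-V/def2-TZVP//B3LYP-D3(BJ)/def2-SVP in the gas phase came out 0.5 kcal/mol too low, which counts as a hit. And what separates the two sides of the drawing? Here the answer is a reaction energy of -15.8 kcal/mol in electronic energy between the separate, relaxed molecules of the two sides at ωB97M-V/def2-TZVP//B3LYP-D3(BJ)/def2-SVP in the gas phase.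

Is the structure at the top of that climb a true saddle point? It has a single imaginary frequency of 344i cm-1. Which motion does that mode carry? C8-C3 makes up 15% of the stretching of the two forming bonds in the imaginary mode, and C9-C6 makes up 85% of the stretching of the two forming bonds in the imaginary mode.

How long are the two forming bonds there? The optimised structure has a C8-C3 distance of 2.75 Å at the transition state. The forecast of 2.52 Å for C8-C3 came out 0.23 Å too short. Its partner bond comes in at a C9-C6 distance of 1.83 Å. The forecast of 2.08 Å for C9-C6 came out 0.25 Å too long. What scale do these distances need? The path ends with a C8-C3 distance of 1.58 Å at the product end of the path and a C9-C6 distance of 1.56 Å.

A distance is one measure of progress, so a second one deserves a hearing. For that measure, the bond orders are of Wiberg's kind, in the IAO basis and the charges are IAO charges, at B3LYP-D3(BJ)/def2-SVP. The calculation finds a bond order of 0.16 for C8-C3 at the transition state and a bond order of 0.61 for C9-C6. What of the bonds already present? Inside partner A there are a bond order of 1.52 for C4-C1, a bond order of 1.34 for C8-C4 and a bond order of 1.21 for C1-C9. Partner B contributes a bond order of 1.31 for C3-C6. Has charge moved between the partners? Partner A has given up 0.23 e of charge at the transition state, and partner B has taken up 0.23 e of charge at the transition state. How many stages does the path have? The path has a single stage. How do the two forming bonds compare in their progress? C8-C3 has made 17% of its change in bond order at the transition state, and C9-C6 has made 64% of its change in bond order. The single figure for that pairing is a synchronicity of 0.43 at the transition state. One question remains, the position of the saddle point along the path. On average the two forming bonds stand at 40% of their change in bond order at the transition state. The blind forecast that the transition state would be central holds: the transition state is central. The path computed for this step runs through the exo saddle point, though the endo one is lower in energy.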